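The question is how this reaction runs from its reactant end to the ring, where its transition state lies and how high its barrier is.

The reactant side of the reaction holds two molecules: `[CH:7]#[N+:9][S-:4].FC(F)(F)/[N:6]=[CH:1]/c1ccccc1>>FC(F)(F)[N:6]1[CH:7]=[N:9][S:4][C@H:1]1c1ccccc1`. As drawn, from left to right, this step is a 1,3-dipolar cycloaddition of a nitrile sulfide to an imine.

One molecule, `[CH:7]#[N+:9][S-:4]`, is a chain of three heavy atoms. C7 carries one hydrogen and is joined by a triple bond to N9, and N9 is joined by a single bond to S4. As drawn, N9 bears the formal positive charge and S4 the formal negative charge. The other molecule, `FC(F)(F)/[N:6]=[CH:1]/c1ccccc1`, has a double bond between N6 and C1. C1 carries one hydrogen and the phenyl ring, and N6 carries the trifluoromethyl group.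

Setting the two sides of the drawing against each other gives the bonds that change. Two bonds form: C7-N6 and S4-C1. N6-C1 drops to a single bond. C7-N9, a triple bond on the left, is drawn as a double bond on the right. C7 binds N6 and S4 binds C1, so a ring closes. The product `FC(F)(F)N1C=NS[C@H]1c1ccccc1` has a five-membered ring of one sulfur, two nitrogen and two carbon atoms, and the phenyl ring and the trifluoromethyl group stay attached to it.

Three things are open: where the transition state lies, how high it stands, and how far the bond changes have come there. Barriers are counted from the complex of the two partners; unless something else is named they are given in electronic energy, in the gas phase, at B3LYP-D3(BJ)/def2-SVP. The bond orders are of Wiberg's kind, in the IAO basis.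

Where does the transition state lie? The transition state comes at 28% of the stretch of the path in which the bonds change. At that point the pairs to read are C7 with N6 and S4 with C1. 28% into the stretch of the path in which the bonds change, the electronic energy at B3LYP-D3(BJ)/def2-SVP in the gas phase stands at 8.8 kcal/mol above the complex of the two partners; C7-N6 is 2.05 Å long (bond order 0.33), S4-C1 is 2.77 Å long (0.25).

How high is the barrier? In the calculation the step has a barrier in electronic energy above the complex of the two partners at B3LYP-D3(BJ)/def2-SVP in the gas phase that comes to 8.8 kcal/mol. Beside it the calculation places a barrier in electronic energy above the complex of the two partners at ωB97M-V/def2-TZVP//B3LYP-D3(BJ)/def2-SVP in the gas phase that comes to 11.9 kcal/mol.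

How far have the bond changes come at the transition state? Judged by how far the bond changes have come at the transition state, 28% on average (under 40% early, over 60% late), the transition state is early; the per cent of the stretch says where it lies on the way, which is another measure. Along the path the bonds change in one stage.

Then the pairs to read are again C7 with N6 and S4 with C1. 98% into the stretch of the path in which the bonds change, the electronic energy at B3LYP-D3(BJ)/def2-SVP in the gas phase stands at 23.8 kcal/mol below the complex of the two partners; C7-N6 is 1.44 Å long (bond order 1.00), S4-C1 is 1.90 Å long (0.90).

The point at 98% of that stretch is not the path's end: its energy stands 6.5 kcal/mol above the minimum at the product end of the path. The step has a reaction energy of -30.3 kcal/mol in electronic energy between the minima at the two ends of the path at B3LYP-D3(BJ)/def2-SVP in the gas phase.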